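Start with what you can read off the drawing: `COC(OC)[C@H](C)[c:4]1[n:1][s:7][c:5](=O)[o:6]1>>COC(OC)[C@H](C)[C:4]#[N+:1][S-:7].O=[C:5]=[O:6]`. What sits on the reacting atoms? The ring has five members. C4 lies between N1 and O6 and carries the side chain, a stereogenic carbon with a methyl group and an acetal carbon bearing two methoxy groups. C5 lies between S7 and O6 and carries a doubly bonded oxygen. Which bonds go? C4-O6 breaks and S7-C5 breaks. C5 and O6 leave as carbon dioxide, and C4, N1 and S7 stay with the side chain.

As drawn, from left to right, this step is a loss of carbon dioxide from a 1,3,4-oxathiazol-2-one to a nitrile sulfide.

What would you expect from these structures? The forecaster pictured two ring bonds stretching at once. It reasoned that this stretching would set the barrier. The forecaster judged that the side chain would do little for the barrier or the reaction energy. It argued that the gain from carbon dioxide would be offset by the cost of a fragile nitrile sulfide. It expected the products to end above the reactant.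

So how high is the barrier? Energies are given in electronic energy at ωB97M-V/def2-TZVP//B3LYP-D3(BJ)/def2-SVP in the gas phase, unless something else is named, and a barrier is counted from the reactant at its lowest located minimum. The calculation finds a 37.4 kcal/mol barrier in electronic energy above the reactant at its lowest located minimum at ωB97M-V/def2-TZVP//B3LYP-D3(BJ)/def2-SVP in the gas phase. The blind forecast of 33.0 kcal/mol for the barrier in electronic energy above the reactant at its lowest located minimum at ωB97M-V/def2-TZVP//B3LYP-D3(BJ)/def2-SVP in the gas phase came out 4.4 kcal/mol too low.

Does the kind of energy matter? With zero-point energy you read a 35.4 kcal/mol barrier in electronic energy with zero-point energy above the reactant at its lowest located minimum at ωB97M-V/def2-TZVP//B3LYP-D3(BJ)/def2-SVP in the gas phase. Enthalpy brings a 35.9 kcal/mol barrier in enthalpy above the reactant at its lowest located minimum at ωB97M-V/def2-TZVP//B3LYP-D3(BJ)/def2-SVP in the gas phase. Free energy brings a 34.8 kcal/mol barrier in free energy (harmonic, 1 atm) above the reactant at its lowest located minimum at ωB97M-V/def2-TZVP//B3LYP-D3(BJ)/def2-SVP in the gas phase. Change the standard state and you have a 34.8 kcal/mol barrier in free energy (harmonic, 1 M) above the reactant at its lowest located minimum at ωB97M-V/def2-TZVP//B3LYP-D3(BJ)/def2-SVP in the gas phase.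

What is the treatment of low modes after Grimme? Each vibration's entropy is placed between that of a harmonic oscillator and that of a free rotor, the softer the vibration the closer to the rotor, while zero-point energy and enthalpy stay harmonic. That treatment gives you a 34.8 kcal/mol barrier in free energy (low modes after Grimme, 1 atm) above the reactant at its lowest located minimum at ωB97M-V/def2-TZVP//B3LYP-D3(BJ)/def2-SVP in the gas phase. With the other standard state you have a 34.8 kcal/mol barrier in free energy (low modes after Grimme, 1 M) above the reactant at its lowest located minimum at ωB97M-V/def2-TZVP//B3LYP-D3(BJ)/def2-SVP in the gas phase.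

Now keep the geometries and change the level. On the geometries optimised at B3LYP-D3(BJ)/def2-SVP, the saddle point's and those of the minima on both sides, the barrier in electronic energy above the reactant at its lowest located minimum in the gas phase comes to 31.0 kcal/mol at B3LYP-D3(BJ)/def2-SVP, 36.8 kcal/mol at PBE0-D3(BJ)/def2-SVP, 37.7 kcal/mol at PBE0-D3(BJ)/def2-TZVP and 37.4 kcal/mol at ωB97M-V/def2-TZVP. Set against the geometry's own level, going from B3LYP-D3(BJ)/def2-SVP to PBE0-D3(BJ)/def2-SVP//B3LYP-D3(BJ)/def2-SVP, in electronic energy in the gas phase, raises the barrier, counted from the reactant at its lowest located minimum, by 5.9 kcal/mol. The larger basis set appears here too: going from B3LYP-D3(BJ)/def2-SVP to PBE0-D3(BJ)/def2-TZVP//B3LYP-D3(BJ)/def2-SVP, in electronic energy in the gas phase, raises the barrier, counted from the reactant at its lowest located minimum, by 6.7 kcal/mol.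

What about a solvent? Take acetonitrile first. Going from the gas phase to a conductor-like polarizable continuum model of acetonitrile at B3LYP-D3(BJ)/def2-SVP, in electronic energy, moves the barrier, counted from the reactant at its lowest located minimum, by 0.8 kcal/mol, which counts as about the same. Going from the gas phase to the SMD (solvation model based on density) continuum model of acetonitrile at B3LYP-D3(BJ)/def2-SVP, in electronic energy, lowers the barrier, counted from the reactant at its lowest located minimum, by 1.1 kcal/mol. Then take toluene. Going from the gas phase to a conductor-like polarizable continuum model of toluene at B3LYP-D3(BJ)/def2-SVP, in electronic energy, moves the barrier, counted from the reactant at its lowest located minimum, by 0.4 kcal/mol, which counts as about the same. Going from the gas phase to the SMD (solvation model based on density) continuum model of toluene at B3LYP-D3(BJ)/def2-SVP, in electronic energy, moves the barrier, counted from the reactant at its lowest located minimum, by 0.7 kcal/mol, which counts as about the same.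

Where does the step lead? The calculation holds a reaction energy in electronic energy between the minima at the two ends of the path at B3LYP-D3(BJ)/def2-SVP in the gas phase that comes to 8.4 kcal/mol. The path closes on a reaction energy in electronic energy between the minima at the two ends of the path at ωB97M-V/def2-TZVP//B3LYP-D3(BJ)/def2-SVP in the gas phase that comes to 16.2 kcal/mol. Next comes a reaction energy in electronic energy between the separate, relaxed molecules of the two sides at ωB97M-V/def2-TZVP//B3LYP-D3(BJ)/def2-SVP in the gas phase that comes to 21.3 kcal/mol. The blind forecast of 10.0 kcal/mol for the reaction energy in electronic energy between the separate, relaxed molecules of the two sides at ωB97M-V/def2-TZVP//B3LYP-D3(BJ)/def2-SVP in the gas phase came out 11.3 kcal/mol too low.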